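Two alkenes, `C/C=C/Cl` and `C/C=C/C`, each meet the same peracid, `N#Cc1cccc(C(=O)OO)c1`. For the chloro member the reaction as drawn is `C/[CH:6]=[CH:9]/Cl.N#Cc1cccc([C:8](=[O:5])[O:1][OH:4])c1>>C[C@@H:6]1[C@@H:9](Cl)[O:4]1.N#Cc1cccc([C:8]([OH:5])=[O:1])c1`. What can be read off it? C6 and C9 are the two alkene carbons, and C6 carries a methyl group in both members. C9 carries the group that varies: chlorine in one member, methyl in the other. That group stands directly on a reacting atom. C6-O4 and C9-O4 form, O4-O1 and O4-H4 break, and H4-O5 forms.

What should this swap do to the barrier? The forecaster reasoned that the peracid was an electrophilic oxidant and that the barrier would depend mostly on how electron-rich the double bond was. It expected the methyl group on C9 to donate electron density to the double bond. It argued that chlorine would withdraw strongly by induction and that its lone-pair donation would be too weak to compensate. The forecaster concluded that the chloro alkene would be the poorer nucleophile. It reasoned that only partial charge would build at the transition state, and it guessed a size for the gap. The forecaster expected the methyl member to have the lower barrier.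

Energies are given in electronic energy at ωB97M-V/def2-TZVP//B3LYP-D3(BJ)/def2-SVP in the gas phase and a barrier is counted from the separated molecules, unless something else is named. The blind forecast that the methyl member would have the lower barrier holds: the barrier in electronic energy above the separated molecules at ωB97M-V/def2-TZVP//B3LYP-D3(BJ)/def2-SVP in the gas phase for the chloro member, 23.1 kcal/mol, is higher than that for the methyl member, 18.1 kcal/mol. On the size of the gap between the members, the blind forecast of 4.0 kcal/mol for the gap by which the methyl member would lie below the other, both barriers taken in electronic energy above the separated molecules at ωB97M-V/def2-TZVP//B3LYP-D3(BJ)/def2-SVP in the gas phase, came out 1.0 kcal/mol too small, which counts as a hit. Going over from methyl to chlorine on C9, the barrier in electronic energy above the separated molecules at ωB97M-V/def2-TZVP//B3LYP-D3(BJ)/def2-SVP in the gas phase of the chloro member lies 5.0 kcal/mol above that of the methyl member.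

What has to be known about the transition states themselves? By bond order is meant the Wiberg bond order in the IAO basis, by charge the IAO charge, at B3LYP-D3(BJ)/def2-SVP. Where on the path does each member stand? The transition state is early in both members.

Start with C9-O4, the bond forming at the atom that carries the change. How does it compare in the methyl member? C9-O4 and C6-O4 are about equally far along at the transition state of the methyl member, and at the transition state of the methyl member, C9-O4 is further along than H4-O5. And in the chloro member? O4-O1 is further along than C9-O4 at the transition state of the chloro member, and C9-O4 is further along than O4-H4 at the transition state of the chloro member.

What about C6-O4, one atom away from the change? At the transition state of the methyl member, C6-O4 is further along than O4-H4. On the other side of the pair, at the transition state of the chloro member, H4-O5 is less advanced than C6-O4.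

Do the remaining quantities separate the two members? The two members are about the same in the mean share of their change in bond order that the several forming and breaking bonds have made, the charge on O4, the charge on H4, the charge on O1, the charge on O5 and the synchronicity, all at the transition state.

Which charge, then, does the group on C9 touch? The charge on C9 at the transition state of the chloro member, -0.09 e, is more negative than that at the transition state of the methyl member, -0.03 e. On C6 the chloro member shows -0.02 e on C6 at the transition state of the chloro member, and the methyl member shows -0.04 e on C6 at the transition state of the methyl member.

Where does the step end? The reaction energy in electronic energy between the separate, relaxed molecules of the two sides at ωB97M-V/def2-TZVP//B3LYP-D3(BJ)/def2-SVP in the gas phase for the methyl member, -53.8 kcal/mol, and that for the chloro member, -53.2 kcal/mol, are about the same.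

One more pair of barriers remains to be seen: the barrier in electronic energy above the separated molecules at B3LYP-D3(BJ)/def2-SVP in the gas phase for the methyl member, 7.8 kcal/mol, is lower than that for the chloro member, 11.5 kcal/mol.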